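`C[S@@:2](=[O:3])[C:8](C)(C)[CH2:4]C#N`

Sulfur S2 carries a methyl group and the oxygen O3, and its third bond runs to C8, a carbon with two methyl groups of its own. Next to C8 stands C4, which bears the cyano group and two hydrogens, one of them H4. The reaction as drawn is `C[S@@:2](=[O:3])[C:8](C)(C)[CH2:4]C#N>>C[S:2][OH:3].C[C:8](C)=[CH:4]C#N`. The step drawn here, read from left to right, is a sulfoxide syn elimination. The single reactant `C[S@@:2](=[O:3])[C:8](C)(C)[CH2:4]C#N` has S2 as its stereocentre, and it gives two molecules. One bond forms and two break: H4-O3 forms, H4-C4 breaks and C8-S2 breaks. S2-O3 drops to a single bond, and C4-C8 rises to a double bond in `C[C:8](C)=[CH:4]C#N`, which has the two methyl groups on C8 and the cyano group on C4. In `C[S:2][OH:3]`, S2 bears the methyl group and O3, and O3 bears the former H4. One level throughout, B3LYP-D3(BJ)/def2-SVP, geometries and harmonic frequencies included; 298.15 K, an ideal gas at 1 atm; in this class one molecule passes through the saddle point; each barrier is taken from the reactant at its lowest located minimum. Three terms lead from the electronic barrier to the free energy of activation: zero-point energy, thermal enthalpy, and minus the temperature times the entropy, each as a change. This step shows 17.1 kcal/mol as electronic barrier and 13.3 kcal/mol in free energy, hence a correction of -3.8 kcal/mol. The class is counted over 127 steps: their median correction is -4.1 kcal/mol, and four in five of them fall between -5.0 kcal/mol and -3.4 kcal/mol; the step told here lies inside that range. To estimate a further step of this class, take 4.1 kcal/mol off its electronic barrier and expect to be within 0.9 kcal/mol, as for at least four in five counted steps. Checked on this step itself: 13.0 kcal/mol from the rule, 13.3 kcal/mol from the calculation, a distance of 0.3 kcal/mol, inside the margin. With the geometries unchanged, a better level, ωB97M-V/def2-TZVP, gives this step an electronic barrier of 27.4 kcal/mol.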